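`COC(OC)/[C:3](=[C:9](\C)[N-:2][N+:7]#[C:1]C)[CH3:10]`

Two bonds have to change at one hydrogen: H10-C1 forms and H10-C10 breaks, in `COC(OC)/[C:3](=[C:9](\C)[N-:2][N+:7]#[C:1]C)[CH3:10]>>COC(OC)[C:3](/[C:9](C)=[N:2]\[N:7]=[CH:1]\C)=[CH2:10]`. H10 starts on C10, a methyl carbon attached to C3, and ends on C1, the carbon of the nitrile imine. Along the chain C10, C3, C9, N2, N7, C1 the drawing rearranges as well. C10-C3 rises to a double bond. C3-C9 drops to a single bond. C9-N2 rises to a double bond. N7-C1 is drawn triple on the left and double on the right, and the formal charges on N2 and N7 are gone from the product.

As drawn, from left to right, this step is a [1,6] shift of hydrogen from a methyl group, cis to the dipole on the far carbon of the vinyl group, to the nitrile carbon of an N-vinyl nitrile imine, giving an azine.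

This shift is one of two rival steps of this nitrile imine, and this calculation does not show it to beat the other, ring closure to a 4H-pyrazole.

How high is the saddle point between these two structures, and does one number say it? Here the level is ωB97M-V/def2-TZVP//B3LYP-D3(BJ)/def2-SVP in the gas phase, energies are told in electronic energy and a barrier is measured from the reactant at its lowest located minimum, save where something else is named. The step faces a 22.2 kcal/mol barrier at ωB97M-V/def2-TZVP//B3LYP-D3(BJ)/def2-SVP in the gas phase, in electronic energy, above the reactant at its lowest located minimum.

What becomes of that barrier as terms beyond the bare electronic energy enter? Zero-point energy is the vibrational energy that a molecule keeps even in its lowest vibrational state, at a minimum and at a saddle point alike. With it, the step shows a 19.8 kcal/mol barrier at ωB97M-V/def2-TZVP//B3LYP-D3(BJ)/def2-SVP in the gas phase, in electronic energy with zero-point energy, above the reactant at its lowest located minimum.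

And in enthalpy? The calculation places the step at an 18.8 kcal/mol barrier at ωB97M-V/def2-TZVP//B3LYP-D3(BJ)/def2-SVP in the gas phase, in enthalpy, above the reactant at its lowest located minimum.

Free energy is the next question, and its first form is harmonic. The saddle point stands behind a 21.4 kcal/mol barrier at ωB97M-V/def2-TZVP//B3LYP-D3(BJ)/def2-SVP in the gas phase, in free energy (harmonic, 1 atm), above the reactant at its lowest located minimum. Low modes can be treated after Grimme, and that treatment brings a 20.9 kcal/mol barrier at ωB97M-V/def2-TZVP//B3LYP-D3(BJ)/def2-SVP in the gas phase, in free energy (low modes after Grimme, 1 atm), above the reactant at its lowest located minimum.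

What does the standard state change? The harmonic treatment at the second standard state carries a 21.4 kcal/mol barrier at ωB97M-V/def2-TZVP//B3LYP-D3(BJ)/def2-SVP in the gas phase, in free energy (harmonic, 1 M), above the reactant at its lowest located minimum. The treatment after Grimme carries a 20.9 kcal/mol barrier at ωB97M-V/def2-TZVP//B3LYP-D3(BJ)/def2-SVP in the gas phase, in free energy (low modes after Grimme, 1 M), above the reactant at its lowest located minimum.

From where is each of these barriers counted? The reactant is a single molecule. All the values so far start from the reactant at its lowest located minimum. A second starting point stands beside it, the minimum at the reactant end of the path. From that minimum the step shows a 20.9 kcal/mol barrier at ωB97M-V/def2-TZVP//B3LYP-D3(BJ)/def2-SVP in the gas phase, in electronic energy, above the minimum at the reactant end of the path.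

Where does the step lead? Its end is the azine `C=C(/C(C)=N\N=C\C)C(OC)OC`. The calculation finds a -25.3 kcal/mol reaction energy at B3LYP-D3(BJ)/def2-SVP in the gas phase, in electronic energy, between the minima at the two ends of the path. The step has a -31.6 kcal/mol reaction energy at ωB97M-V/def2-TZVP//B3LYP-D3(BJ)/def2-SVP in the gas phase, in electronic energy, between the minima at the two ends of the path.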